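`O=[C:8]1[CH:7]=[C:1](c2ccncc2)[C@@H:3]1Cl`

A chlorine atom and a hydrogen sit on C3, a pyridine ring on C1, attached through the carbon opposite its nitrogen, a hydrogen on C7 and a doubly bonded oxygen on C8, in the reaction `O=[C:8]1[CH:7]=[C:1](c2ccncc2)[C@@H:3]1Cl>>O=[C:8]=[CH:7]/[C:1](c1ccncc1)=[CH:3]/Cl`. The reactant is a cyclobutenone: four carbons close the small ring, with C8 between C7 and C3, and C1 between C7 and C3. C7 and C1 share the double bond of that ring, while C3 is joined by single bonds to C8 and C1. C3 is the one tetrahedral ring atom and the one stereocentre. In the product the small ring is gone: the oxygen, C8, C7, C1, C3 and the chlorine form an open chain, with a ketene at one end and a chlorine-bearing double bond at the other.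

The bond to break is C8-C3, and it joins the carbonyl carbon to the carbon that bears the chlorine. The chlorine therefore sits directly on one end of the breaking bond, and the pyridine ring sits on the atom next to that end. No new bond forms between atoms that were unconnected. C8-C3 breaks, C8-C7 rises to a double bond, C1-C3 rises to a double bond, and C7-C1 drops to a single bond. Two curved arrows describe this: the pair of C8-C3 moves into C1-C3, and the pi pair of C7-C1 moves into C8-C7. C8 keeps its double bond to the oxygen, and the chlorine and the pyridine ring stay on their carbons. C3 ends with a hydrogen, the chlorine and a double bond to C1, and it is a stereocentre no more.

What height does the saddle point between the ring and the open chain have?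

No structure was relaxed in a solvent: each number there rests on single points at the gas-phase geometries and is set against the gas phase; energies are electronic, at B3LYP-D3(BJ)/def2-SVP, the barrier counted from the minimum at the reactant end of the path; 0.5 kcal/mol or less counts as about the same. The calculation assigns this ring opening a barrier of 23.1 kcal/mol in the gas phase. For acetonitrile, the conductor-like model raises the barrier by 2.0 kcal/mol; SMD raises it by 2.6 kcal/mol. For toluene, the conductor-like model raises the barrier by 1.1 kcal/mol; SMD raises it by 1.7 kcal/mol. In the conductor-like model the barrier comes out 0.9 kcal/mol higher in acetonitrile than in toluene. The charges are IAO charges. The labelled atoms are the four ring carbons C8, C7, C1 and C3 as drawn, at which C8-C3 breaks, C8-C7 rises to a double bond, C1-C3 rises to a double bond and C7-C1 drops to a single bond. The labelled atoms bear 0.21 e more charge, whatever its sign, at the transition state than at the reactant end of the path. In every 100 steps computed alike whose labelled atoms bear over 0.10 e more charge, signs aside, at the transition state, acetonitrile in the conductor-like model lowers the barrier in 64, raises it in 16 and leaves it about the same in 20: this step belongs to the 16 with the higher barrier; in SMD acetonitrile raises this step's barrier.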